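Look at the reactant `[CH3:6][C:5]#[C:4][CH2:8]N1CC1` before anything else. What sits next to the reacting atoms? A triple bond, C4-C5, stands in the middle. On one side of it is the methyl carbon C6, which bears H6. On the other side is the methylene carbon C8, which bears H8 and is joined to the nitrogen of a three-membered ring. With the labels in place the step is `C1CN1[CH2:8][C:4]#[C:5][CH3:6]>>C1CN1[CH:8]=[C:4]=[C:5]=[CH2:6].[H][H]`.

Now read the bonds off the drawing. C6-H6 breaks and C8-H8 breaks, and the two hydrogen atoms leave as one molecule when the new bond H6-H8 forms. What happens to the carbon chain? C6-C5 rises to a double bond, C4-C8 rises to a double bond, and C5-C4 is a triple bond in the reactant and a double bond in the product. You end with `[CH2:6]=[C:5]=[C:4]=[CH:8]N1CC1`, a chain of three cumulated double bonds that still carries the nitrogen ring on C8, and with `[H][H]`. Count the reacting atoms at the saddle point, H6, C6, C5, C4, C8 and H8, and you find a ring of six atoms.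

The saddle point and the minima on both sides of it were optimised at B3LYP-D3(BJ)/def2-SVP. Every other level you will meet here is a single point on those structures. A word on the bookkeeping: unless something else is named, an energy here is an electronic energy at B3LYP-D3(BJ)/def2-SVP in the gas phase, and a barrier is counted from the minimum at the reactant end of the path.

Two questions are open. What does a change of level do to the barrier of this step? And how high is the barrier at each level?

Take the shifts one level after another, starting with the level that keeps the same basis set. According to the computed energies, in electronic energy in the gas phase, the change from B3LYP-D3(BJ)/def2-SVP to B3LYP/def2-SVP//B3LYP-D3(BJ)/def2-SVP raises the barrier, counted from the minimum at the reactant end of the path, by 3.2 kcal/mol. Then comes the remaining level, and there in electronic energy in the gas phase, the change from B3LYP-D3(BJ)/def2-SVP to ωB97M-V/def2-TZVP//B3LYP-D3(BJ)/def2-SVP raises the barrier, counted from the minimum at the reactant end of the path, by 8.4 kcal/mol.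

Now you are ready for the barriers themselves, in the same order of levels: keeping the structures of the saddle point and of the minima on both sides as B3LYP-D3(BJ)/def2-SVP gave them, the barrier in electronic energy above the minimum at the reactant end of the path in the gas phase is 77.6 kcal/mol at B3LYP-D3(BJ)/def2-SVP, 80.8 kcal/mol at B3LYP/def2-SVP and 86.0 kcal/mol at ωB97M-V/def2-TZVP.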